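`CCC(=O)[N-:3][N+:7](C)=[CH2:9].COC[C:5]#[CH:1]>>CCC(=O)[N:3]1[N:7](C)[CH2:9][CH:1]=[C:5]1COC`

`CCC(=O)[N-:3][N+:7](C)=[CH2:9].CC[C:5]#[CH:1]>>CCC(=O)[N:3]1[N:7](C)[CH2:9][CH:1]=[C:5]1CC`

The two reactions shown share their class: either one, taken from left to right as drawn, is a 1,3-dipolar cycloaddition of an azomethine imine to an alkyne.

The single change between the two reactions sits on C5 of the alkyne: a methoxymethyl group in the methoxymethyl member, an ethyl group in the ethyl member. On the left-hand side of each reaction stand two separate molecules. One is the azomethine imine, a chain of N3, N7 and C9 in which N3 bears a propanoyl group and a negative formal charge, while N7 bears a methyl group and a positive formal charge and is double-bonded to the methylene carbon C9. The other is the alkyne, with C1 as its hydrogen-bearing end and C5 as its substituted end. The right-hand side of each reaction is one molecule containing a five-membered ring. The new bonds are C9-C1 and N3-C5, which close that ring through N3, N7, C9, C1 and C5. C9-N7 drops to a single bond, and C1-C5 drops to a double bond. The formal charges on N3 and N7 are gone. The changed group is bonded directly to C5, an atom whose bonds change: on the left-hand side this is an alkyne carbon, on the right-hand side a ring carbon also bonded to N3. In the methoxymethyl group the oxygen stands one carbon away from C5.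

Neither the kind of energy nor the level changes: each number is an electronic reaction energy at B3LYP-D3(BJ)/def2-SVP; the structures of reactants and products were optimised once, in the gas phase, and both media use them; either member's reaction energy is a difference between the separate, relaxed molecules of the two sides: right-hand side less left-hand side; lower means more negative or less positive, and a lower member is named only where the two differ by more than 1.0 kcal/mol.

In the gas phase, -67.0 kcal/mol is computed as the reaction energy of the methoxymethyl member, -65.5 kcal/mol as that of the ethyl member: a difference of 1.5 kcal/mol, and the methoxymethyl member lies lower.

Taken in a conductor-like polarizable continuum model of toluene, the reaction energy is -63.9 kcal/mol in the methoxymethyl member's case and -62.5 kcal/mol in the ethyl member's: the methoxymethyl member is lower in reaction energy by 1.4 kcal/mol.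

The difference, the ethyl member's reaction energy less the methoxymethyl member's, is what a formal exchange would cost or give: the ethyl member's reaction forwards together with the methoxymethyl member's backwards.

As the medium changes, the methoxymethyl member's reaction energy shifts by +3.1 kcal/mol, the ethyl member's by +3.0 kcal/mol; the difference between the two changes by 0.1 kcal/mol, from +1.5 kcal/mol to +1.4 kcal/mol.

For 263 counted pairs from 257 reactions of the class, a pair's difference changes by a median of 0.3 kcal/mol, against 3.1 kcal/mol for a reaction energy alone, both as sizes; in eight pairs out of ten the change is 0.7 kcal/mol or less; ranking is possible in the gas phase for 197 pairs: in the conductor-like model of toluene the ranking comes out the same in 191, opposite in none, too close to call in 6; the pairs counted for the class include this pair.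

Looking ahead to the next pair of this class, take the difference in the conductor-like model of toluene to be its value in the gas phase: within 0.7 kcal/mol of that value eight times out of ten; the lower member stays the lower in 191 of 197 pairs that can be ranked; for a single reaction energy the median shift is 3.1 kcal/mol: at least twice a difference's 0.3 kcal/mol; what is measured is the change of medium, not the error of the continuum model.

In this pair the difference changes by 0.1 kcal/mol, within the rule's 0.7 kcal/mol; in the gas phase as in the conductor-like model of toluene, the lower reaction energy belongs to the methoxymethyl member.

How often such an estimate holds was counted on some computed cases of the class; for further cases it may hold less often.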